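Student: How far off was a forecast of this step that was made from the structures alone?

Tutor: Begin with what the forecaster could see and what stayed hidden from it. It had the drawn structures, the bonds that change, the level and the medium. It had no number of the calculation. The reaction as drawn is `O[CH2:8][CH2:2][CH3:7].[H]/[N:6]=[N:4]/[H]>>O[CH2:8][NH:4][NH2:6].[CH2:7]=[CH2:2]`, and here partner A is `[CH3:7][CH2:2][CH2:8]O`, which bears C2, H7, C7 and C8, and partner B is `[H]/[N:6]=[N:4]/[H]`, which bears N4 and N6.

Read the structures first. Partner A is a chain of three carbons: C8 carries the hydroxyl group and is bonded to C2, C2 is bonded to C7, and C7 carries H7. Partner B has N4 double-bonded to N6, with a hydrogen on each nitrogen. Two bonds break, C8-C2 and C7-H7, and two form, C8-N4 and H7-N6. C2-C7 rises to a double bond and N4-N6 drops to a single bond. C2 and C7 end up in `[CH2:7]=[CH2:2]`, while C8, N4, N6 and H7 end up in `[NH2:6][NH:4][CH2:8]O`. At the transition state the reacting atoms form a ring of six atoms: N4, C8, C2, C7, H7 and N6.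

Now the forecaster's reasoning. The forecaster reasoned that cleaving a saturated carbon-carbon bond in a cyclic shift should be intrinsically costly. It expected this to cost a good deal more than moving hydrogens alone would. The forecaster judged that C8-C2 would be the hardest piece to break. It expected that bond to be considerably stretched at the transition state, and it expected C8-N4 to be well developed there too. The forecaster pictured a synchronous, tight cycle. The forecaster concluded that the breaking and forming bonds should be evenly developed and that the transition state would be central.

Turn to the energies. What follows is electronic energy at ωB97M-V/def2-TZVP on geometries from B3LYP-D3(BJ)/def2-SVP in the gas phase wherever nothing else is named, with each barrier counted from the complex of the two partners. The path runs in one stage. The step as a whole carries a 5.4 kcal/mol reaction energy in electronic energy between the minima at the two ends of the path at ωB97M-V/def2-TZVP//B3LYP-D3(BJ)/def2-SVP in the gas phase. On the geometries optimised at B3LYP-D3(BJ)/def2-SVP, the saddle point's and those of the minima on both sides, the barrier in electronic energy above the complex of the two partners in the gas phase comes to 87.3 kcal/mol at B3LYP-D3(BJ)/def2-SVP, 95.9 kcal/mol at M06-2X/def2-TZVP and 98.3 kcal/mol at ωB97M-V/def2-TZVP. The blind forecast of 60.0 kcal/mol for the barrier in electronic energy above the complex of the two partners at ωB97M-V/def2-TZVP//B3LYP-D3(BJ)/def2-SVP in the gas phase came out 38.3 kcal/mol too low.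

Where does that climb sit? Split between the partners, the electronic distortion energy of partner A at B3LYP-D3(BJ)/def2-SVP in the gas phase, 84.9 kcal/mol, is larger than that of partner B, 1.6 kcal/mol. Against these costs stands an electronic interaction energy of -8.1 kcal/mol between the two distorted partners at the transition state at B3LYP-D3(BJ)/def2-SVP in the gas phase.

Next, the geometry of the saddle point. The bond being cleaved starts as C8-C2 at 1.53 Å at the reactant end of the path and stretches to C8-C2 at 2.47 Å at the transition state. The forecast of 2.15 Å for C8-C2 came out 0.32 Å too short. The new carbon-nitrogen bond appears as C8-N4 at 2.10 Å and ends as C8-N4 at 1.44 Å at the product end of the path. The blind forecast of 2.05 Å for C8-N4 at the transition state came out 0.05 Å too short, which counts as a hit. The hydrogen in transit shows C7-H7 at 1.16 Å and H7-N6 at 1.76 Å.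

What about the electrons? By bond order is meant the Wiberg bond order in the IAO basis, by charge the IAO charge, at B3LYP-D3(BJ)/def2-SVP. On the orbital side, the gap from the HOMO of partner A to the LUMO of partner B at B3LYP-D3(BJ)/def2-SVP, 5.9 eV, is smaller than the gap from the HOMO of partner B to the LUMO of partner A at B3LYP-D3(BJ)/def2-SVP, 7.7 eV. In the charges, partner A has given up 0.05 e of charge at the transition state, and partner B has taken up 0.05 e of charge at the transition state.

That leaves the look of the transition state, bond by bond. C8-C2 has covered 63% of the way to its product bond order at the transition state, and C8-N4 has covered 36% of the way to its product bond order. C7-H7 has covered 20% of the way to its product bond order, and H7-N6 has covered 17% of the way to its product bond order. The four forming and breaking bonds have made 34% of their change in bond order on average. The saddle point has a synchronicity of 0.70 at the transition state. The breaking and forming bonds are less evenly developed than in the synchronous cycle the forecaster pictured, with C8-C2 well ahead of the rest. The blind forecast that the transition state would be central does not hold: the transition state is early.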